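`FC(F)(F)[C:4]([CH:5]=[CH2:3])=[O:1].CCO[CH:6]=[CH2:8]`

Which bonds have to be made and which broken here, and at which atoms: C3, C6, O1, C8? Read them off the reaction as drawn: `FC(F)(F)[C:4]([CH:5]=[CH2:3])=[O:1].CCO[CH:6]=[CH2:8]>>CCO[C@H:6]1[CH2:3][CH:5]=[C:4](C(F)(F)F)[O:1][CH2:8]1`. The step drawn here, read from left to right, is a hetero-Diels-Alder reaction of a heterodiene with an alkene. Take the partners one at a time. The heterodiene is `[CH2:3]=[CH:5][C:4](=[O:1])C(F)(F)F`: O1 is double-bonded to C4, C4 carries the trifluoromethyl group and is joined to C5, and C5 is double-bonded to the methylene end C3. The alkene is `[CH2:8]=[CH:6]OCC`: C6 carries the ethoxy group through its oxygen, and C8 is the methylene end. What do you have to make? Two bonds form: C3-C6 joins the carbon end of the heterodiene to the ethoxy-bearing carbon, and O1-C8 joins the oxygen end to the methylene end of the alkene. What gives way? C4-O1, C3-C5 and C6-C8 each drop to a single bond, and C5-C4 rises to a double bond. At the saddle point the six reacting atoms form a ring, and its shape is exo, with ethoxy as the reference group. You end at `CCO[C@H:6]1[CH2:3][CH:5]=[C:4](C(F)(F)F)[O:1][CH2:8]1`, with a new six-membered ring that holds O1 as its one oxygen; C4 now bears the trifluoromethyl group beside O1 and the new double bond, and C6 bears the ethoxy group. In this class two molecules meet at the saddle point; level, geometries and harmonic frequencies: B3LYP-D3(BJ)/def2-SVP; ideal gases, 298.15 K, 1 atm each; barriers count from the separated molecules. A Gibbs free energy of activation adds to the electronic barrier the changes in zero-point energy, thermal enthalpy and, times minus the temperature, entropy. This step's barrier goes from 20.4 kcal/mol in electronic energy to 36.6 kcal/mol in free energy: by +16.2 kcal/mol. By itself the entropy term is +15.2 kcal/mol: two molecules that moved freely are one unit at the saddle point, and that motion is now vibration. +14.6 kcal/mol is the median correction over 153 of the class's steps, and +13.8 kcal/mol to +15.5 kcal/mol holds four in five of them; the step told here lies over that range. A margin of 0.9 kcal/mol around the electronic barrier plus 14.6 kcal/mol took in at least four in five of these steps: keep it for a further step. Here: 35.0 kcal/mol by the sum, 36.6 kcal/mol by the calculation: 1.6 kcal/mol apart, outside the margin. On the same geometries the more reliable ωB97M-V/def2-TZVP gives this step an electronic barrier of 28.4 kcal/mol.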